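Start with what sits on the reacting atoms. The three-atom partner `[CH:1]#[N+:2][NH-:5]` carries very little: C1 has one hydrogen, N5 has one hydrogen and the formal negative charge, and N2 between them has the formal positive charge. The alkene `CC(C)(C)[CH:9]=[C:4](C)C` has two unlike ends. C4 carries two methyl groups, and C9 carries one hydrogen and a tert-butyl group. Both ends of the partner must bond to the alkene, and there are two ways to line them up.

One line-up is drawn as `[CH:1]#[N+:2][NH-:5].CC(C)(C)[CH:9]=[C:4](C)C>>CC(C)(C)[C@@H:9]1[CH:1]=[N:2][NH:5][C:4]1(C)C`. Here C1-C9 forms and N5-C4 forms. This is the path named methyl-bearing carbon at nitrogen: the carbon with the two methyl groups ends up on N5, the carbon with the tert-butyl group ends up on C1, and the product is `CC(C)(C)[C@@H]1C=NNC1(C)C`. The other line-up is drawn as `[CH:1]#[N+:2][NH-:5].CC(C)(C)[CH:9]=[C:4](C)C>>CC(C)(C)[C@H:9]1[NH:5][N:2]=[CH:1][C:4]1(C)C`. Here C1-C4 forms and N5-C9 forms. This is the path named methyl-bearing carbon at carbon: the two methyl groups now stand on the carbon joined to C1, the tert-butyl group stands on the carbon joined to N5, and the product is `CC(C)(C)[C@H:9]1[NH:5][N:2]=[CH:1][C:4]1(C)C`. In both products the ring holds five atoms: C1, N2, N5, C4 and C9. The alkene bond between C4 and C9 drops to a single bond on both paths, and C1-N2 is drawn triple in the partner and double in both products. C1, N5 and C9 each keep their hydrogen.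

From the drawings alone, the forecaster reasoned that the bond from C1 would run ahead of the bond from N5. It reasoned that C1 should go to C9 as the less alkylated alkene carbon and that N5 should go to C4. The forecaster reasoned that the more advanced bond would feel its neighbours most. It judged that placing this bond at C4 should cost more than placing the nitrogen end there. It argued that both lines of thought would point the same way. The forecaster expected that the methyl-bearing carbon at nitrogen path would have the lower barrier.

What follows is electronic energy at ωB97M-V/def2-TZVP on geometries from B3LYP-D3(BJ)/def2-SVP in the gas phase, with each barrier counted from the separated molecules, wherever nothing else is named. As for the two barriers, the blind forecast that the methyl-bearing carbon at nitrogen path would have the lower barrier does not hold: the barrier in electronic energy above the separated molecules at ωB97M-V/def2-TZVP//B3LYP-D3(BJ)/def2-SVP in the gas phase on the methyl-bearing carbon at carbon path, 10.7 kcal/mol, and that on the methyl-bearing carbon at nitrogen path, 10.0 kcal/mol, are about the same.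

How far apart do they lie? The barrier in electronic energy above the separated molecules at ωB97M-V/def2-TZVP//B3LYP-D3(BJ)/def2-SVP in the gas phase of the methyl-bearing carbon at nitrogen path and that of the methyl-bearing carbon at carbon path lie 0.7 kcal/mol apart, which counts as about the same. Set side by side, the methyl-bearing carbon at nitrogen path and the methyl-bearing carbon at carbon path lie too close to name a winner.

What then sets the two transition states apart? In each of them the reacting atoms form a ring of five atoms. Bond orders are Wiberg bond orders in the IAO basis and charges are IAO charges, at B3LYP-D3(BJ)/def2-SVP. Concerning position along the path, the transition state is early in both paths. The two paths are about the same in the mean share of their change in bond order that the two forming bonds have made, the charge on C1 and the charge on N5, all at the transition state.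

Next comes synchronicity: the synchronicity at the transition state of the methyl-bearing carbon at carbon path, 0.83, is larger than that at the transition state of the methyl-bearing carbon at nitrogen path, 0.77.

The alkene carbons are the other place to look, reading C4 against C4 and C9 against C9 across the two paths. One path has 0.01 e on C4 at the transition state of the methyl-bearing carbon at carbon path and -0.13 e on C9. The other has -0.16 e on C9 at the transition state of the methyl-bearing carbon at nitrogen path and 0.06 e on C4.

Turning to the two ring products, the reaction energy in electronic energy between the separate, relaxed molecules of the two sides at ωB97M-V/def2-TZVP//B3LYP-D3(BJ)/def2-SVP in the gas phase on the methyl-bearing carbon at carbon path, -67.7 kcal/mol, and that on the methyl-bearing carbon at nitrogen path, -68.4 kcal/mol, are about the same.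

For a second reading of the two barriers, the barrier in electronic energy above the separated molecules at B3LYP-D3(BJ)/def2-SVP in the gas phase on the methyl-bearing carbon at carbon path, 6.8 kcal/mol, and that on the methyl-bearing carbon at nitrogen path, 6.4 kcal/mol, are about the same.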